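`[N-:2]=[N+:7]=[O:5].COC(=O)O[CH:4]=[C:3](C)C>>COC(=O)O[C@H:4]1[O:5][N:7]=[N:2][C:3]1(C)C`

`[N-:2]=[N+:7]=[O:5].COC(OC)[CH:4]=[C:3](C)C>>COC(OC)[C@H:4]1[O:5][N:7]=[N:2][C:3]1(C)C`

Read from left to right, both reactions drawn here are of one class: each is a 1,3-dipolar cycloaddition of nitrous oxide to an alkene.

One group separates the two drawings: the substituent on C4 of the alkene. In the methoxycarbonyloxy member, C4 carries an oxygen bonded to a carbonyl carbon, and that carbon bears a methoxy group, which makes the molecule a carbonate. In the dimethoxymethyl member, C4 carries a carbon that holds one hydrogen and two methoxy groups, which makes the molecule an acetal. Everything else is common to both. C4 also holds one hydrogen and is double-bonded to C3, and C3 holds two methyl groups. The partner is nitrous oxide, a straight chain of N2, N7 and O5, drawn with a positive charge on N7 and a negative charge on N2. Two new bonds form in the same step: O5-C4 at one end of the chain and N2-C3 at the other. C4-C3 drops to a single bond, and O5-N7 drops to a single bond. Nothing breaks as drawn. The changed group stands directly on C4, an atom that gains a bond. Each product is a five-membered ring running O5, N7, N2, C3, C4, with a nitrogen-nitrogen double bond, the two methyl groups on C3, and the member's group on C4.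

Electronic energy and the gas phase apply to every barrier here; the two barriers have the same kind of zero: the separated molecules; at 1.0 kcal/mol or less a gap counts as too close to call; no structure is optimised anew for either level: the geometries are those of B3LYP-D3(BJ)/def2-SVP.

At M06-2X/def2-TZVP, the methoxycarbonyloxy member has a barrier of 32.8 kcal/mol and the dimethoxymethyl member one of 31.2 kcal/mol: the dimethoxymethyl member has the lower barrier, by 1.6 kcal/mol.

The methoxycarbonyloxy member's barrier stands at 29.6 kcal/mol and the dimethoxymethyl member's at 28.5 kcal/mol at ωB97M-V/def2-TZVP, a gap of 1.1 kcal/mol with the dimethoxymethyl member as the lower.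

The change from M06-2X/def2-TZVP to ωB97M-V/def2-TZVP moves the methoxycarbonyloxy member's barrier by -3.2 kcal/mol and the dimethoxymethyl member's by -2.7 kcal/mol; the gap, the dimethoxymethyl member's barrier less the methoxycarbonyloxy member's, goes from -1.6 kcal/mol to -1.1 kcal/mol: a move of 0.5 kcal/mol.

Among 107 counted pairs that 124 reactions of the class form, the same change of level moves a barrier by 3.0 kcal/mol in the median and a pair's gap by 0.2 kcal/mol, sizes without sign; eight of ten gaps move by 0.3 kcal/mol or less; counted over the 56 pairs whose gap is called at M06-2X/def2-TZVP: the same order at ωB97M-V/def2-TZVP in 52, the other order in none, too close to call in 4; this pair is one of those counted.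

As for a further pair of this class, the gap at ωB97M-V/def2-TZVP is usually found within 0.3 kcal/mol of the gap at M06-2X/def2-TZVP; a single barrier is another matter: its median move, 3.0 kcal/mol, is at least twice the gap's, 0.2 kcal/mol; how true either level is lies outside these numbers.

Worked on this pair: a move of 0.5 kcal/mol, beyond the allowance of 0.3 kcal/mol; the order of the two holds, with the dimethoxymethyl member the lower at M06-2X/def2-TZVP as at ωB97M-V/def2-TZVP.

How often such an estimate holds was counted on some computed cases of the class; for further cases it may hold less often.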